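A: Bonds to break, bonds to make: the labels in `CN(C)C(=O)[C:4]1=[C:8](C)[CH2:1][S:6](=O)(=O)[CH2:9]1>>CN(C)C(=O)[C:4]([C:8](C)=[CH2:1])=[CH2:9].O=[S:6]=O` name them. C9-S6 and C1-S6 break, and no new bond forms between atoms that stood apart.

B: Then what does the carbon part of the reaction do?

A: It changes bond order. C9-C4 rises to a double bond, C8-C1 rises to a double bond, and C4-C8 drops to a single bond.

B: Where do those atoms sit in the reactant?

A: The reactant `C[C:8]1=[C:4](C(=O)N(C)C)[CH2:9][S:6](=O)(=O)[CH2:1]1` is a ring of five atoms. S6 carries two oxygens and is joined to the methylene carbons C1 and C9. C9 is joined to C4, C1 is joined to C8, and the ring double bond runs between C4 and C8.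

B: And the substituents?

A: C4 bears the dimethylamide group and C8 bears the methyl group. Neither group appears among the bonds that change, and each stays on its carbon.

B: Are the two bonds to sulfur alike, then?

A: As drawn they differ. C9 is joined to the amide-bearing C4, and C1 is joined to the methyl-bearing C8.

B: What comes out at the end?

A: S6 leaves with both its oxygens as `O=S=O`, and the four carbons C9, C4, C8 and C1 stay as an open chain, the diene `[CH2:1]=[C:8](C)[C:4](=[CH2:9])C(=O)N(C)C`. No hydrogen moves: C1 and C9 are methylene groups in the ring and methylene ends in the diene.

B: How high is the barrier to that loss of S6?

A: Each number in a solvent rests on single points at the gas-phase geometries, in electronic energy at B3LYP-D3(BJ)/def2-SVP, and is set against the gas phase; the barrier is counted from the minimum at the reactant end of the path; up to 0.5 kcal/mol counts as about the same.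

B: For this step the calculation gives a barrier of 20.6 kcal/mol in the gas phase.

A: In the conductor-like model acetonitrile raises the barrier by 1.3 kcal/mol and toluene raises it by 0.8 kcal/mol.

B: In SMD acetonitrile raises the barrier by 1.4 kcal/mol and toluene raises it by 0.8 kcal/mol.

A: Which of the two continuum models is used, the conductor-like one or SMD, moves the barrier by no more than 0.5 kcal/mol for either solvent.

B: By charge is meant the IAO charge.

A: The labelled atoms are the ring atoms of the reactant, C1, C4, C8, C9 and S6, where C9-S6 and C1-S6 break, C9-C4 rises to a double bond, C8-C1 rises to a double bond and C4-C8 drops to a single bond.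

B: Signs aside, the labelled atoms bear 0.63 e less charge at the transition state than at the reactant end of the path.

A: Of every 100 steps computed alike whose labelled atoms bear over 0.10 e less charge, signs aside, at the transition state, acetonitrile in the conductor-like model lowers the barrier in 31, leaves it about the same in 37 and raises it in 32: this step is one of the 32 with the higher barrier; in SMD acetonitrile raises this step's barrier. B3LYP-D3(BJ)/def2-SVP puts this step's gas-phase barrier too low: on the same geometries ωB97M-V/def2-TZVP gives 35.4 kcal/mol.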